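`C[C:7]1=[C:4](c2ccccc2)[N:1](C)[C:5](=[O:6])[C:8]1=O`

The reactant is a five-membered ring of one nitrogen and four carbons; read around the ring, its atoms are N1, C4, C7, C8 and C5. N1 carries a methyl group and C4 carries a phenyl group. C4 is doubly bonded to C7, which carries the second methyl group. C8 and C5 each carry a carbonyl oxygen, the one on C5 being O6. C5 thus stands between N1 and C8, which places two carbonyl groups side by side in the ring. The reaction as drawn is `C[C:7]1=[C:4](c2ccccc2)[N:1](C)[C:5](=[O:6])[C:8]1=O>>C[C:7](/[C:4](c1ccccc1)=[N:1]/C)=[C:8]=O.[C-:5]#[O+:6]`. As drawn, from left to right, this step is a loss of carbon monoxide from a pyrrole-2,3-dione to an imidoylketene.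

Two bonds break and none forms as drawn. Both breaking bonds, N1-C5 and C5-C8, end at C5, so C5 leaves with O6 as carbon monoxide, and C5-O6 is drawn as a triple bond on the product side. Breaking N1-C5 leaves N1 bonded to its methyl group and to C4; breaking C5-C8 leaves C8 bonded to C7 and to its oxygen. The ring thereby opens to a chain of N1, C4, C7 and C8, in which N1-C4 rises to a double bond, C7-C4 drops to a single bond and C8-C7 rises to a double bond. C7, C8 and the oxygen on C8 make up the ketene unit of the open chain, and the phenyl group on C4 and the methyl groups on N1 and C7 stay where the reactant has them.

Unless something else is named, an energy here is an electronic energy at B3LYP-D3(BJ)/def2-SVP in the gas phase, and a barrier is counted from the minimum at the reactant end of the path. The bond orders are of Wiberg's kind, in the IAO basis. Along the path the bonds change in one stage. The atom to watch along the path is C5, with its bonds to N1 and C8. At 24% of the stretch of the path in which the bonds change the electronic energy at B3LYP-D3(BJ)/def2-SVP in the gas phase is 30.4 kcal/mol above the minimum at the reactant end of the path, with N1-C5 at 1.60 Å (bond order 0.86), C5-C8 at 1.91 Å (0.65).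

Where does the transition state lie? The transition state lies at 58% of the stretch of the path in which the bonds change. How high does it stand? The calculation finds a barrier in electronic energy above the minimum at the reactant end of the path at B3LYP-D3(BJ)/def2-SVP in the gas phase that comes to 50.7 kcal/mol. Beside it stands a barrier in electronic energy above the minimum at the reactant end of the path at ωB97M-V/def2-TZVP//B3LYP-D3(BJ)/def2-SVP in the gas phase that comes to 47.9 kcal/mol. How far have the two breaking bonds changed at the transition state? The two breaking bonds have made 74% of their change in bond order at the transition state, on average: by that measure (under 40% early, over 60% late) it is late; where it lies on the way, in per cent of the stretch, is another measure.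

The next place to look is again C5, with N1-C5 and C5-C8. At 76% of the stretch of the path in which the bonds change the electronic energy at B3LYP-D3(BJ)/def2-SVP in the gas phase is 49.3 kcal/mol above the minimum at the reactant end of the path, with N1-C5 at 2.29 Å (bond order 0.19), C5-C8 at 2.53 Å (0.09). At 76% of that stretch the path is not yet at its end: the energy there lies 7.4 kcal/mol above the minimum at the product end of the path. The step carries a 41.9 kcal/mol reaction energy in electronic energy between the minima at the two ends of the path at B3LYP-D3(BJ)/def2-SVP in the gas phase. On the same geometries the more reliable ωB97M-V/def2-TZVP gives this step a reaction energy of +32.8 kcal/mol.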